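On the ring of `O=c1o[cH:8][cH:9][cH:4][c:7]1Cl` the four carbons that react are C7, C4, C9 and C8, and the two at the ends of that stretch carry different groups. C7 bears a chlorine and stands next to the ring carbonyl carbon. C8 bears a hydrogen and is bonded to the ring oxygen. C4 and C9, between them, bear one hydrogen each.

What does the second molecule bring to these atoms? It is `O=[N+]([O-])c1ccc([C:3]#[CH:5])cc1`, a terminal alkyne. C5 bears a hydrogen. C3 bears a phenyl ring, and that ring carries a nitro group para to the alkyne.

What do the two molecules make? The reaction as drawn is `O=c1o[cH:8][cH:9][cH:4][c:7]1Cl.O=[N+]([O-])c1ccc([C:3]#[CH:5])cc1>>O=C1O[C@@H:8]2[CH:9]=[CH:4][C@@:7]1(Cl)[C:3](c1ccc([N+](=O)[O-])cc1)=[CH:5]2`.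

As drawn, from left to right, this step is a Diels-Alder reaction of a 2-pyrone with an alkyne.

Which bonds are new? Two bonds form, both between the two molecules: C7-C3 and C8-C5. The carbon with the chlorine joins the carbon with the aryl group, and the carbon with the ring oxygen joins the terminal carbon of the alkyne. No bond breaks in this step.

What becomes of the bonds already present? In the alkyne, C3-C5 drops from a triple to a double bond. The ring of the pyrone is drawn aromatic, and in the product C7-C4 drops to a single bond, C9-C8 drops to a single bond, and C4-C9 rises to a double bond.

What does the product look like around the reacting atoms? C7 now has four single bonds: to the chlorine, the carbonyl carbon, C4 and C3. C8 also has four: to the ring oxygen, its hydrogen, C9 and C5. The carbonyl carbon and the ring oxygen stay bonded to each other and form a bridge between C7 and C8. C4-C9 and C3-C5 are double bonds in the product.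

Does anything leave? Nothing does. The product holds every atom of both molecules: the chlorine stays on C7, the nitrophenyl group stays on C3, and C5 keeps its hydrogen.

How far have the two new bonds come at the saddle point of the path between these two ends?

A bond's progress is the share made of its change in Wiberg bond order from end to end of the path; the energies, electronic, in the gas phase, at B3LYP-D3(BJ)/def2-SVP, count from the complex of the two partners. 21.5 kcal/mol up to the saddle point, -24.7 kcal/mol from end to end of the path. At the saddle point C7-C3 measures 2.78 Å (bond order 0.14) and C8-C5 measures 1.93 Å (bond order 0.49).

At the saddle point the two forming bonds have come 32% of their way on the mean; its class, 157 steps computed alike, has a median of 33%, with eight of ten from 31% to 35%: this step lies at the lower edge of that span, within a point of its end. Of these steps the half with a reaction energy of -31.9 kcal/mol or under has its saddle points at a median of 32%, the other half at 34%: in this class the bonds have come less far at the saddle points of the more downhill steps; this step is of the less downhill half. Beside two other classes computed alike, from the most downhill on, each with its median reaction energy and the median of how far the bonds have come at its saddle points: a 1,3-dipolar cycloaddition of an azomethine imine to an alkene, 126 steps: -37.4 kcal/mol, 31%; this step's class, 157 steps: -31.9 kcal/mol, 33%; a 1,3-dipolar cycloaddition of a diazo compound to a nitrile, 53 steps: -10.0 kcal/mol, 33%. Eight of ten or more of the steps of this step's class keep within 2 points of its median; allow for as much on a next step of the class; less far the more downhill that next step is.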